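`[H]/N=[C:8](/[C:6]#[C:5][NH2:4])[CH:1]=C`

A: Start with the bonds. C1-C6 forms and C8-C1 breaks. C1 is the inner carbon of the vinyl group. In the reactant `[H]/N=[C:8](/[C:6]#[C:5][NH2:4])[CH:1]=C` it hangs on the imine carbon C8, and in the product `C=[CH:1][C:6]([C-:5]=[NH2+:4])=[C:8]=N` it hangs on C6, the neighbour of C8.

B: So the vinyl group moves over by one atom, from C8 to C6. What else changes in the drawing?

A: C6-C5, drawn as a triple bond in the reactant, drops to a single bond. C8-C6 rises to a double bond. N4-C5 rises to a double bond as well, and the product is drawn with a positive formal charge on N4 and a negative one on C5.

B: And C8 ends with two double bonds, one to C6 and one to its nitrogen. What does the saddle point look like?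

A: C1, C6 and C8 form a three-membered ring of reacting atoms there. The changes at C5 and N4 lie outside that ring.

B: Which convention do the energies carry?

A: A note on that: what follows is electronic energy at B3LYP-D3(BJ)/def2-SVP in the gas phase wherever nothing else is named, with each barrier counted from the minimum at the reactant end of the path. The saddle point and the minima on both sides were optimised at that level, and every other level is a single point on those geometries.

B: How high is the barrier, then, and where does the product end lie?

A: For the shift of the vinyl group the optimisation yields a barrier in electronic energy above the minimum at the reactant end of the path at B3LYP-D3(BJ)/def2-SVP in the gas phase that comes to 63.0 kcal/mol. The product end comes with a reaction energy in electronic energy between the minima at the two ends of the path at B3LYP-D3(BJ)/def2-SVP in the gas phase that comes to 14.3 kcal/mol.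

B: How far does the number differ once the level is changed? Begin with the same basis set.

A: There the single points give a barrier in electronic energy above the minimum at the reactant end of the path at B3LYP/def2-SVP//B3LYP-D3(BJ)/def2-SVP in the gas phase that comes to 63.2 kcal/mol. As for the shift, set against B3LYP-D3(BJ)/def2-SVP, B3LYP/def2-SVP//B3LYP-D3(BJ)/def2-SVP moves the barrier, counted from the minimum at the reactant end of the path, by 0.2 kcal/mol, which counts as about the same, both in electronic energy in the gas phase. The accompanying value for the product end is a reaction energy in electronic energy between the minima at the two ends of the path at B3LYP/def2-SVP//B3LYP-D3(BJ)/def2-SVP in the gas phase that comes to 15.2 kcal/mol.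

B: Now the two levels with the other basis set.

A: One of them has a barrier in electronic energy above the minimum at the reactant end of the path at M06-2X/def2-TZVP//B3LYP-D3(BJ)/def2-SVP in the gas phase that comes to 65.0 kcal/mol. Set against B3LYP-D3(BJ)/def2-SVP, M06-2X/def2-TZVP//B3LYP-D3(BJ)/def2-SVP raises the barrier, counted from the minimum at the reactant end of the path, by 2.0 kcal/mol, both in electronic energy in the gas phase. Beside it stands a reaction energy in electronic energy between the minima at the two ends of the path at M06-2X/def2-TZVP//B3LYP-D3(BJ)/def2-SVP in the gas phase that comes to 16.6 kcal/mol.

B: And the remaining level?

A: The saddle point there stands at a barrier in electronic energy above the minimum at the reactant end of the path at ωB97M-V/def2-TZVP//B3LYP-D3(BJ)/def2-SVP in the gas phase that comes to 64.4 kcal/mol. Set against B3LYP-D3(BJ)/def2-SVP, ωB97M-V/def2-TZVP//B3LYP-D3(BJ)/def2-SVP raises the barrier, counted from the minimum at the reactant end of the path, by 1.3 kcal/mol, both in electronic energy in the gas phase.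

B: What about its reaction energy?

A: The two minima are separated by a reaction energy in electronic energy between the minima at the two ends of the path at ωB97M-V/def2-TZVP//B3LYP-D3(BJ)/def2-SVP in the gas phase that comes to 15.0 kcal/mol.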